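The bonds that change are read off `C[C:1](=O)[C:3](C)(C)[CH2:9][NH2:8]>>C[C:3](C)=[CH2:9].C[C:1](=O)[NH2:8]`. As drawn, the reactant is a methyl ketone whose carbonyl group sits on a quaternary carbon with two methyl groups and an aminomethyl arm. C1-N8 forms, while C3-C1 breaks and C9-N8 breaks; the products drawn are an alkene with a terminal methylene group and a primary amide. The reacting atoms form a ring of four atoms at the transition state. In the calculation, where the path ends, the product molecules lie side by side in one complex.

The Wiberg bond orders (IAO basis, at B3LYP-D3(BJ)/def2-SVP) of the bonds that change, each at the reactant end of the path, at the transition state and at the product end: C1-N8 0.01, 0.81, 1.22; C3-C1 0.93, 0.39, 0.00; C9-N8 1.03, 0.50, 0.00; C3-C9 0.97, 1.27, 1.91. C1-N8 joins the amine nitrogen to the carbonyl carbon, and C9-N8 is the bond from that nitrogen to its methylene carbon; at the transition state C1-N8, which forms, has gone through 66% of its change in bond order, the most among the bonds that form or break, and C9-N8, which breaks, through 51%, the least.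

The IAO charges on the labelled atoms, at B3LYP-D3(BJ)/def2-SVP, in e, again at the reactant end of the path, the transition state and the product end: C1 0.39, 0.41, 0.45; C3 0.00, -0.11, 0.06; C9 -0.12, -0.11, -0.34; N8 -0.55, -0.43, -0.48. C3 is the quaternary carbon, placed between the carbonyl carbon and the methylene group, and C3 is more negative at the transition state than at either end of the path: by 0.11 e than at the reactant end, by 0.17 e than at the product end. N8 is the nitrogen of the amino group in the reactant and of the amide group in the product; among the labelled atoms N8 has become more positive by 0.12 e on the way to the transition state, more than any other. Added up over the changing bonds that end at one atom, the Wiberg orders at the reactant end of the path, at the transition state and at the product end come to: C3 (C3-C1 and C3-C9): 1.90, 1.66, 1.91, lowest at the transition state; N8 (C1-N8 and C9-N8): 1.04, 1.31, 1.22, at the transition state neither lowest nor highest by as much as 0.10. Where a labelled atom with two or more changing bonds is more negative at the transition state than at either end of the path, the sum of these bonds' orders is lowest at the transition state, by 0.10 or more against both ends, in 95 of every 100 such atoms in the steps computed for this set as this one was, neither lowest nor highest by that much in 5, and highest in 0; C3 belongs to the 95 with the lowest sum at the transition state. For this exchange of the acetyl group from carbon to nitrogen, the computed path has a barrier of 66.1 kcal/mol in electronic energy above the minimum at the reactant end of the path at ωB97M-V/def2-TZVP//B3LYP-D3(BJ)/def2-SVP in the gas phase.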